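Notes to self, reading off the drawing, `C[Si](C)(C)O/[C:2](=[CH:3]/[CH:1]=[CH2:6])[CH:7]=[CH2:9]>>C[Si](C)(C)O[C:2]1=[CH:7][CH2:9][CH2:6][CH:1]=[CH:3]1`: C2 carries the trimethylsilyloxy group, and it is the one carbon of the six chain carbons with no hydrogen on it. The silicon and its three methyl groups are joined to the reacting carbons through that oxygen alone. C3 and C7 flank C2, and each has one hydrogen. C1 also has one hydrogen and no substituent. C6 and C9 are plain methylene ends, two hydrogens each, nothing else on them. Counting along the chain, C2 is two bonds from C9 and three bonds from C6.

As drawn, from left to right, this step is a 6 pi electrocyclic ring closure.

So, the account of the step. The reactant is an open chain of six carbons, running C6, C1, C3, C2, C7, C9. Three double bonds are drawn in it, C6-C1, C3-C2 and C7-C9, and they alternate with the single bonds C1-C3 and C2-C7. The product is a six-membered carbon ring, a cyclohexadiene that still has the silyloxy group on C2.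

One new bond forms: C6-C9 closes the ring by joining the two methylene ends. Nothing breaks outright. The rest is a change of bond order around the chain. C6-C1 drops to a single bond, C3-C2 drops to a single bond, and C7-C9 drops to a single bond. C1-C3 rises to a double bond, and C2-C7 rises to a double bond.

In the product, C6 and C9 are neighbouring ring methylene carbons, each with its two hydrogens still in place. The two double bonds of the ring, C1-C3 and C2-C7, are linked through C3-C2. The silyloxy group started on one end of the central double bond of the chain, and it ends on a ring double bond whose other carbon is C7. No hydrogen moves: every carbon carries the same number of hydrogens on both sides. The link from C2 to oxygen and the link from oxygen to silicon are also the same on both sides as drawn.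

At B3LYP-D3(BJ)/def2-SVP in the gas phase: electronic energies, counted from the minimum at the reactant end of the path; a bond's progress is the share made of its change in Wiberg bond order between the path's two ends.

This step's barrier is 19.1 kcal/mol and its reaction energy -25.3 kcal/mol.

The saddle point has C6-C9 at 2.26 Å (bond order 0.42).

At the saddle point the forming bond has come 41% of its way; its class, 174 steps computed alike, has a median of 40%, with eight of ten from 37% to 41%: this step lies at the upper edge of that span.

Of these steps the half with a reaction energy of -22.7 kcal/mol or under has its saddle points at a median of 41%, the other half at 39%: in this class the two halves do not part clearly; this step is of the more downhill half.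

Three classes, computed alike and ordered by their median reaction energies, each with that median and, behind it, the median of how far the bonds have come at its saddle points: 274 steps of the kind a retro-Diels-Alder loss of dinitrogen from a 3,6-dihydropyridazine to a diene: -31.5 kcal/mol, 38%; this step's own class, 174 steps: -22.7 kcal/mol, 40%; 284 steps of the kind a four-electron ring opening of a 1-azetine: -6.2 kcal/mol, 46%.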